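Read `C[C:8]([CH3:4])=[CH:7][CH-:9][N+:10]#[C:3]c1cccnc1>>C[C:8](=[CH2:4])/[CH:7]=[CH:9]\[N:10]=[CH:3]\c1cccnc1` and you have two bonds to name: H4-C3 forms and H4-C4 breaks. As drawn, from left to right, this step is a [1,6] shift of hydrogen from a methyl group, cis to the dipole on the far carbon of the vinyl group, to the nitrile carbon of a C-vinyl nitrile ylide, giving a 2-azatriene. What is the molecule on the left? It is an open chain with a pyridine ring at one end and two methyl groups on C8 at the other, and it carries two formal charges: minus on C9 and plus on N10. Which atom holds H4 on this side? That is C4, the carbon of one methyl group, with two further hydrogens beside H4. And the atom that receives it? C3 bears no hydrogen on the left: it has a triple bond to N10 and a single bond to the pyridine ring. In that ring, one ring carbon stands between the carbon bonded to C3 and the ring nitrogen. Count along the chain from C4 through C8, C7, C9 and N10 to C3, and you have six atoms. What do you find on the right? You find an uncharged molecule. C4 is now a methylene end with two hydrogens, and C3 bears the former H4. C4-C8 rises to a double bond, C8-C7 drops to a single bond, and C7-C9 rises to a double bond. The triple bond at N10 is drawn as a double bond on this side. Everything here is at B3LYP-D3(BJ)/def2-SVP in the gas phase, the geometries and harmonic frequencies too; for both reaction energies the reactant side's energy is taken off the product side's: a difference between the reactant and the product, each at its lowest located minimum; throughout this class one molecule becomes another; 298.15 K, every species an ideal gas at 1 atm; the entropy term means minus the temperature times the entropy of the product side less that of the reactant side, so lost entropy shows as a plus. The correction of this step is +2.6 kcal/mol: its reaction energy is -25.0 kcal/mol in electronic energy and -22.4 kcal/mol in free energy. The number of molecules stays the same, so translation and nearly all rotation carry over: the entropy term alone comes to +1.9 kcal/mol; zero-point energy and thermal enthalpy account for the other +0.7 kcal/mol of the correction. Leaving the class aside and counting all 17,607 computed steps in which one molecule becomes another, none larger than 26 non-hydrogen atoms, the median of the corrections is +0.1 kcal/mol and four in five fall between -1.6 kcal/mol and +3.1 kcal/mol; a step of an unknown class can go by the rule by the count of molecules: its electronic reaction energy alone, with a margin of 3.0 kcal/mol. Taken by itself, this class has 166 counted steps with a median correction of +2.2 kcal/mol, and +1.3 kcal/mol to +3.2 kcal/mol holds four in five; the step told here stands inside that range. On a further step of the class the estimate of the reaction energy in free energy is its electronic reaction energy plus 2.2 kcal/mol, with a margin of 1.0 kcal/mol (that range's widest reach from the median: at least four in five of the counted corrections are inside that margin); the margins told here describe the correction's spread, not the reaction energy's accuracy. On this step the rule by the count of molecules adds nothing: -25.0 kcal/mol against -22.4 kcal/mol computed, 2.6 kcal/mol apart, inside the count's margin of 3.0 kcal/mol. With the class known, -25.0 kcal/mol plus 2.2 kcal/mol comes to -22.8 kcal/mol, which leaves 0.4 kcal/mol to the computed -22.4 kcal/mol, inside the class's margin of 1.0 kcal/mol; here the class's rule comes nearer.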